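`Clc1ccc([C:5]([CH:2]=[C:10]=[O:9])=[O:6])cc1.CO[C:7]#[CH:3]>>CO[c:7]1[o:6][c:5](-c2ccc(Cl)cc2)[cH:2][c:10](=[O:9])[cH:3]1`

`Clc1ccc([C:5]([CH:2]=[C:10]=[O:9])=[O:6])cc1.C[C:7]#[CH:3]>>C[c:7]1[o:6][c:5](-c2ccc(Cl)cc2)[cH:2][c:10](=[O:9])[cH:3]1`

Each of the two reactions drawn here, read from left to right, is a [4+2] cycloaddition of an alpha-oxoketene with an alkyne to a 4H-pyran-4-one.

In both reactions the ketene partner is the same molecule. Its carbon C5 is doubly bonded to O6, carries a para-chlorophenyl ring and is joined to C2, a carbon with one hydrogen; C2 is doubly bonded to C10, and C10 is doubly bonded to O9. The other partner in each reaction is a terminal alkyne, with a triple bond between C7 and C3 and one hydrogen on C3. Two bonds form: O6-C7 and C10-C3. These join the two ends of the ketene partner, O6 and C10, to the two alkyne carbons. None breaks as drawn. Between the new bonds, O6-C5 drops to a single bond, C5-C2 rises to a double bond, C2-C10 drops to a single bond and C7-C3 drops to a double bond. The ring runs through O6, C5, C2, C10, C3 and C7 and back to O6, with O9 outside it as a carbonyl oxygen on C10. The new ring has six members, one of them oxygen. The one group that is changed sits on C7, an atom that gains a bond: the methoxy member has a methoxy group there, bound through its oxygen, and the methyl member has a methyl group. The group thus stands directly on a reacting atom. The methoxy member gives the ring with the methoxy group on C7 and the para-chlorophenyl ring on C5; the methyl member gives the same ring with the methyl group on C7.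

Which barrier is the lower is said only for gaps over 1.0 kcal/mol; one set of geometries, from the gas phase, serves both media; the numbers compared are electronic energies at B3LYP-D3(BJ)/def2-SVP; the two barriers have one kind of zero: the separated molecules.

In the gas phase, the methoxy member has a barrier of 2.7 kcal/mol and the methyl member one of 12.0 kcal/mol; between the two lies a gap of 9.3 kcal/mol, the methoxy member being the lower.

The methoxy member's barrier stands at 4.3 kcal/mol and the methyl member's at 13.3 kcal/mol in a conductor-like polarizable continuum model of toluene; between the two lies a gap of 9.0 kcal/mol, the methoxy member being the lower.

Set against the gas phase, the conductor-like model of toluene moves the methoxy member's barrier by +1.6 kcal/mol and the methyl member's by +1.3 kcal/mol; the gap, the methyl member's barrier less the methoxy member's, goes from +9.3 kcal/mol to +9.0 kcal/mol: a move of 0.3 kcal/mol.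

For the 299 pairs counted in this class, which 216 reactions make up, 1.4 kcal/mol is the median size of a barrier's move and 0.2 kcal/mol that of a gap's; eight of ten gaps move by 0.4 kcal/mol or less; of the 196 pairs whose gap is called in the gas phase, the order is kept in the conductor-like model of toluene by 181, turned round by none and too close to call for 15; this pair is among those counted.

As for a further pair of this class, the gap in the gas phase carries over to the conductor-like model of toluene as it is, within 0.4 kcal/mol in eight cases of ten; the barriers themselves move at least twice as far: 1.4 kcal/mol in the median against 0.2 kcal/mol; how true the continuum model is lies outside these numbers.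

For this pair the gap's move is 0.3 kcal/mol: within the 0.4 kcal/mol of eight in ten; the order of the two holds, with the methoxy member the lower in the gas phase as in the conductor-like model of toluene.

How often such an estimate holds was counted on some computed cases of the class; for further cases it may hold less often.

The gas-phase barriers are better taken from ωB97M-V/def2-TZVP, which on the same geometries gives 9.5 kcal/mol for the methoxy member and 19.7 kcal/mol for the methyl member.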